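`O=C1CC[C@H]2C[C@@H]1CC[C:2]2=[O:8].[FeH2:1]<-1<-2(<-[C-]#[O+])<-[NH:4](CC[P]1(C(C)C)C(C)C)CC[P:3]2(C(C)C)C(C)C`

Start with what stays put on both sides of the step: iron keeps its pincer, its carbon monoxide and H1a, and the bridged diketone keeps its carbon skeleton and its unlabelled carbonyl group. Here is the step: `O=C1CC[C@H]2C[C@@H]1CC[C:2]2=[O:8].[FeH2:1]<-1<-2(<-[C-]#[O+])<-[NH:4](CC[P]1(C(C)C)C(C)C)CC[P:3]2(C(C)C)C(C)C>>[FeH+:1]<-1<-2(<-[NH:4](CC[P]1(C(C)C)C(C)C)CC[P:3]2(C(C)C)C(C)C)<-[C-]#[O+].O=C1CC[C@H]2C[C@@H]1CC[C@@H:2]2[O-:8]`. The step is the shift of a hydride from a pincer complex of iron to a carbonyl group, as far as the ion pair. In the starting complex Fe1 holds carbon monoxide and an amine pincer with two diisopropylphosphino arms, and Fe1 also carries the hydrides H1a and H1b. A neural network potential named OrbMol v2 provided both energies and geometries. Reading the pincer, N4 sits in the middle and carries H4, with a chain of carbons running from it to each phosphorus, one of them P3. In the drawing an arrow marks a bond for which the ligand gives both electrons. This is a single step of the cycle, from a complex taken as already formed. At the start the two molecules lie together as a single complex.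

Now, which atoms move? By the drawing, C2-H1b forms while Fe1-H1b breaks. On the right of the drawing, C2 carries the former H1b and O8, the charge on O8 is negative, and Fe1 carries a positive charge. The drawing leaves some things open, though. What does the amine hydrogen do along the way? H4 stays on N4, and at the end it holds O8 in an ion pair, and its own move was not followed. Does H1b lose all contact with iron? At the end H1b still bridges to Fe1, though the drawing shows no bond. Which spin state applies? The complex was taken as a singlet throughout.

On to the shape, going through before the step, at the saddle point and after the step. Bond lengths at the start and the end are left out, as too few were checked. How far has H1b travelled in the middle? C2-H1b is 1.65 Å at the saddle, and Fe1-H1b is 1.65 Å in the transition structure. What does the metal's surroundings look like there? At the transition state Fe1-H1a stands at 1.55 Å, and Fe1-P3 is 2.22 Å in the transition structure. Fe1-N4 is 2.07 Å at the saddle point. And the organic partner, along with its contact to the amine? At the transition state O8-C2 comes to 1.25 Å. N4-H4 measures 1.03 Å at the saddle point, and at the saddle point O8···H4 comes to 2.11 Å.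

Last come the energies. OrbMol v2 aims to copy ωB97M-V/def2-TZVPD; a small network trained at that level on similar steps corrected the electronic energies. Electronic energies hold no zero-point energy, while a hydrogen moves in this step. Gas-phase electronic energy is meant, measured from the first minimum. Getting from the first minimum to the saddle point takes an 8.9 kcal/mol barrier. The barrier is counted from one conformer and arrangement of the partners, and a lower one is not ruled out. The second minimum sits 4.6 kcal/mol above the first, and that leaves a return barrier of 4.3 kcal/mol.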